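Which bonds change between the labelled atoms in the step `N#C[C@H:1]1[C:5](=O)[CH:9]=[C:8]1Oc1ccccc1>>N#C/[CH:1]=[C:8](\Oc1ccccc1)[CH:9]=[C:5]=O`, what barrier does it carry, and what allowance goes with a next step of its class? The four-membered ring of the reactant is made of C1, C5, C9 and C8. C1 is a stereocentre bearing the cyano group and one hydrogen, and it stands between the ketone carbon C5 and the alkene carbon C8. C5 carries the carbonyl oxygen, C8 carries the phenoxy group, and C9, the second alkene carbon, carries one hydrogen. The step drawn here, read from left to right, is an electrocyclic ring opening of a cyclobutenone to a vinylketene. The ring opens where C5-C1 breaks, the bond joining the carbonyl carbon to the carbon with the cyano group. C9-C8, the double bond of the ring, drops to a single bond. C8-C1 rises to a double bond, and C5-C9 rises to a double bond. The open chain has a ketene carbon at its end, C5, double-bonded to C9 and to oxygen, and its new alkene, C8-C1, is drawn with the cyano group cis to the phenoxy group. The geometries come from B3LYP-D3(BJ)/def2-SVP; the barriers, electronic energies in the gas phase, count from the minimum at the reactant end of the path. This step's barrier reads 17.8 kcal/mol at M06-2X/def2-TZVP and 18.6 kcal/mol at ωB97M-V/def2-TZVP, a move by +0.8 kcal/mol. Among the 96 steps of its class computed alike the median move is +0.9 kcal/mol; between +0.6 kcal/mol and +1.5 kcal/mol lie eight of ten: this step lies inside that span. What carries over to a next step computed alike is the barrier at M06-2X/def2-TZVP plus the class's median, with an allowance of 0.6 kcal/mol, as an estimate of the barrier at ωB97M-V/def2-TZVP: eight of ten or more of the counted steps lay inside. On this step itself the barrier at M06-2X/def2-TZVP lies 0.8 kcal/mol from the one at ωB97M-V/def2-TZVP; the median added brings it to 18.7 kcal/mol, 0.1 kcal/mol away: within the allowance. This step belongs to the 96 steps counted.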